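`FC(F)(F)[C:5]([CH:8]=[CH2:2])=[CH2:7].O=[N+]([O-])[CH:9]=[CH2:4]`

At the saddle point the reacting atoms form a ring of six atoms: C2, C8, C5 and C7 of the diene `C=CC(=C)C(F)(F)F`, and C4 and C9 of nitroethene, `C=C[N+](=O)[O-]`. The labelled equation is `FC(F)(F)[C:5]([CH:8]=[CH2:2])=[CH2:7].O=[N+]([O-])[CH:9]=[CH2:4]>>O=[N+]([O-])[C@@H:9]1[CH2:2][CH:8]=[C:5](C(F)(F)F)[CH2:7][CH2:4]1`. The trifluoromethyl group stands on C5, an inner carbon of the diene, and the nitro group on C9. Two bonds form: C2-C9 is a new bond and C7-C4 is a new bond. C2-C8 drops to a single bond, C5-C7 drops to a single bond, and C9-C4 drops to a single bond. C8-C5 rises to a double bond. In the product `O=[N+]([O-])[C@@H:9]1[CH2:2][CH:8]=[C:5](C(F)(F)F)[CH2:7][CH2:4]1` the nitro-bearing carbon C9 is joined to C2, while C4 is joined to C7, the methylene next to the carbon that carries the trifluoromethyl group. The transition state treated in this case is the endo one.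

The saddle point and the minima on both sides of it were optimised at B3LYP-D3(BJ)/def2-SVP in the gas phase. Every other level discussed below is a single point on those structures. What this case can show is therefore limited to one matter. How high is the barrier of this step at each of the levels applied? What does each level give for the reaction energy? By how much does each barrier differ from that of the geometry's own level? On the convention: unless something else is named, an energy here is an electronic energy at B3LYP-D3(BJ)/def2-SVP in the gas phase, and a barrier is counted from the separated molecules.

For the geometry's own level the calculation gives a barrier of 7.3 kcal/mol in electronic energy above the separated molecules at B3LYP-D3(BJ)/def2-SVP in the gas phase. The single points on the same structures yield a barrier of 16.5 kcal/mol in electronic energy above the separated molecules at B3LYP/def2-SVP//B3LYP-D3(BJ)/def2-SVP in the gas phase. With the other basis set there is a barrier of 11.7 kcal/mol in electronic energy above the separated molecules at B3LYP-D3(BJ)/def2-TZVP//B3LYP-D3(BJ)/def2-SVP in the gas phase. The next level in the series has a barrier of 5.7 kcal/mol in electronic energy above the separated molecules at PBE0-D3(BJ)/def2-SVP//B3LYP-D3(BJ)/def2-SVP in the gas phase. The two remaining levels contribute a barrier of 14.7 kcal/mol in electronic energy above the separated molecules at ωB97M-V/def2-TZVP//B3LYP-D3(BJ)/def2-SVP in the gas phase and a barrier of 15.5 kcal/mol in electronic energy above the separated molecules at ωB97X-D/def2-TZVP//B3LYP-D3(BJ)/def2-SVP in the gas phase.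

The reaction energies are taken in the same order. The optimisation level has a reaction energy of -54.0 kcal/mol in electronic energy between the separate, relaxed molecules of the two sides at B3LYP-D3(BJ)/def2-SVP in the gas phase. Then come a reaction energy of -46.9 kcal/mol in electronic energy between the separate, relaxed molecules of the two sides at B3LYP/def2-SVP//B3LYP-D3(BJ)/def2-SVP in the gas phase and a reaction energy of -45.4 kcal/mol in electronic energy between the separate, relaxed molecules of the two sides at B3LYP-D3(BJ)/def2-TZVP//B3LYP-D3(BJ)/def2-SVP in the gas phase. The fourth entry is a reaction energy of -64.4 kcal/mol in electronic energy between the separate, relaxed molecules of the two sides at PBE0-D3(BJ)/def2-SVP//B3LYP-D3(BJ)/def2-SVP in the gas phase. The series closes with a reaction energy of -53.3 kcal/mol in electronic energy between the separate, relaxed molecules of the two sides at ωB97M-V/def2-TZVP//B3LYP-D3(BJ)/def2-SVP in the gas phase and a reaction energy of -53.3 kcal/mol in electronic energy between the separate, relaxed molecules of the two sides at ωB97X-D/def2-TZVP//B3LYP-D3(BJ)/def2-SVP in the gas phase.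

There remain the shifts of the barrier against the geometry's own level. Going from B3LYP-D3(BJ)/def2-SVP to B3LYP/def2-SVP//B3LYP-D3(BJ)/def2-SVP, in electronic energy in the gas phase, raises the barrier, counted from the separated molecules, by 9.3 kcal/mol. Going from B3LYP-D3(BJ)/def2-SVP to B3LYP-D3(BJ)/def2-TZVP//B3LYP-D3(BJ)/def2-SVP, in electronic energy in the gas phase, raises the barrier, counted from the separated molecules, by 4.5 kcal/mol. Going from B3LYP-D3(BJ)/def2-SVP to PBE0-D3(BJ)/def2-SVP//B3LYP-D3(BJ)/def2-SVP, in electronic energy in the gas phase, lowers the barrier, counted from the separated molecules, by 1.5 kcal/mol. Going from B3LYP-D3(BJ)/def2-SVP to ωB97M-V/def2-TZVP//B3LYP-D3(BJ)/def2-SVP, in electronic energy in the gas phase, raises the barrier, counted from the separated molecules, by 7.4 kcal/mol. Going from B3LYP-D3(BJ)/def2-SVP to ωB97X-D/def2-TZVP//B3LYP-D3(BJ)/def2-SVP, in electronic energy in the gas phase, raises the barrier, counted from the separated molecules, by 8.2 kcal/mol.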